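Look at the two reactions as they are drawn before you ask for any energy. The fluoro member is `F[C:4](=[CH2:9])[CH:2]=[O:6].C1C[CH:7]=[CH:5]O1>>F[C:4]1=[CH:2][O:6][C@@H:5]2OCC[C@@H:7]2[CH2:9]1`, and the chloro member is `Cl[C:4](=[CH2:9])[CH:2]=[O:6].C1C[CH:7]=[CH:5]O1>>Cl[C:4]1=[CH:2][O:6][C@@H:5]2OCC[C@@H:7]2[CH2:9]1`. One partner, `F[C:4](=[CH2:9])[CH:2]=[O:6]` or `Cl[C:4](=[CH2:9])[CH:2]=[O:6]`, offers the chain O6, C2, C4, C9. The other partner, `C1C[CH:7]=[CH:5]O1`, offers C7 and C5, and C5 carries the ring oxygen. Which bonds are new? C9-C7 forms and O6-C5 forms, and a ring of six reacting atoms is set up at the endo transition state. Where does the halogen sit? On C4, an atom that takes part in neither new bond but stands next to C9 and C2.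

What would you make of that position without any number? The forecaster reasoned that a halogen on C4 could act only electronically and indirectly. It reasoned that the barrier should depend on how low the empty orbital of the halogenated partner lies. Fluorine was thought to give lone-pair density back into the conjugated chain, and that donation would push the empty orbital up. Chlorine was expected to donate back with poorer overlap, and its polarizability should help to carry the charge arriving on that partner. The forecaster expected the size of the halogen to play no part. The forecaster expected the chloro member to have the lower barrier, with a gap between the two.

A word on conventions: unless something else is named, an energy here is an electronic energy at ωB97M-V/def2-TZVP on geometries from B3LYP-D3(BJ)/def2-SVP in the gas phase, and a barrier is counted from the separated molecules. As to which member, the blind forecast that the chloro member would have the lower barrier holds: the barrier in electronic energy above the separated molecules at ωB97M-V/def2-TZVP//B3LYP-D3(BJ)/def2-SVP in the gas phase for the chloro member, 14.6 kcal/mol, is lower than that for the fluoro member, 19.2 kcal/mol. From one halogen to the other, the barrier in electronic energy above the separated molecules at ωB97M-V/def2-TZVP//B3LYP-D3(BJ)/def2-SVP in the gas phase of the fluoro member lies 4.6 kcal/mol above that of the chloro member. The blind forecast of 2.0 kcal/mol for the gap by which the chloro member would lie below the other, both barriers taken in electronic energy above the separated molecules at ωB97M-V/def2-TZVP//B3LYP-D3(BJ)/def2-SVP in the gas phase, came out 2.6 kcal/mol too small.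

Now turn to the transition states themselves, and note that charges are IAO charges and bond orders are Wiberg bond orders in the IAO basis, at B3LYP-D3(BJ)/def2-SVP. The halogen stands next to C9. The bond to ask about is C9-C7. In the optimised structures, at the transition state of the fluoro member, C9-C7 is further along than O6-C5, and at the transition state of the chloro member, O6-C5 is less advanced than C9-C7. How evenly do the bonds change? Here the synchronicity at the transition state of the chloro member, 0.45, is smaller than that at the transition state of the fluoro member, 0.52. What sits on C9 itself? The calculation finds that the charge on C9 at the transition state of the fluoro member, -0.24 e, is more negative than that at the transition state of the chloro member, -0.21 e. For the remaining reacting atoms, the two members are about the same in the mean share of their change in bond order that the two forming bonds have made, the charge on O6, the charge on C7 and the charge on C5, all at the transition state. On the position along the path, the transition state is early in both members. Where does each step end? At the products `FC1=CO[C@@H]2OCC[C@@H]2C1` and `ClC1=CO[C@@H]2OCC[C@@H]2C1`, the reaction energy in electronic energy between the separate, relaxed molecules of the two sides at ωB97M-V/def2-TZVP//B3LYP-D3(BJ)/def2-SVP in the gas phase for the chloro member, -36.1 kcal/mol, is lower than that for the fluoro member, -33.7 kcal/mol. You can also see the two barriers at the level of the geometries, where the barrier in electronic energy above the separated molecules at B3LYP-D3(BJ)/def2-SVP in the gas phase for the chloro member, 6.5 kcal/mol, is lower than that for the fluoro member, 11.0 kcal/mol.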